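Start with what sits on the reacting atoms in `[CH:1]#[N+:3][CH2-:5].COC(OC)/[CH:8]=[CH:9]/C>>COC(OC)[C@@H:8]1[CH2:5][N:3]=[CH:1][C@H:9]1C`. On the left, C1 carries one hydrogen, C5 carries two, and N3 stands between them. On the alkene, C9 bears a methyl group and C8 bears the acetal carbon with its two methoxy groups. The new bonds are C1-C9 and C5-C8, and C9-C8 drops to a single bond. The product is a five-membered ring holding a carbon-nitrogen double bond.

The step drawn here, read from left to right, is a 1,3-dipolar cycloaddition of a nitrile ylide to an alkene.

The forecaster reasoned that the ylide was a high-energy dipole with no stabilizing group, so its addition should be intrinsically easy. The forecaster judged that the methyl group and the acetal carbon would do nothing to activate the alkene. Those groups should also raise the cost of the approach at both ends of the double bond. The forecaster concluded that the barrier would sit above that of an unsubstituted alkene with this dipole. The forecaster reasoned that two pi bonds would be traded for two carbon-carbon sigma bonds and a stable carbon-nitrogen double bond, so the step should give off energy on balance.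

Turning to numbers, what follows is electronic energy at ωB97M-V/def2-TZVP on geometries from B3LYP-D3(BJ)/def2-SVP in the gas phase, with each barrier counted from the separated molecules, wherever nothing else is named. The calculation puts the step at a barrier of 6.4 kcal/mol in electronic energy above the separated molecules at ωB97M-V/def2-TZVP//B3LYP-D3(BJ)/def2-SVP in the gas phase. For the height of the climb, the blind forecast of 11.0 kcal/mol for the barrier in electronic energy above the separated molecules at ωB97M-V/def2-TZVP//B3LYP-D3(BJ)/def2-SVP in the gas phase came out 4.6 kcal/mol too high.

That figure is bare electronic energy, and other kinds of energy sit beside it. Zero-point energy comes in next, with a barrier of 7.9 kcal/mol in electronic energy with zero-point energy above the separated molecules at ωB97M-V/def2-TZVP//B3LYP-D3(BJ)/def2-SVP in the gas phase. Enthalpy shows a barrier of 7.2 kcal/mol in enthalpy above the separated molecules at ωB97M-V/def2-TZVP//B3LYP-D3(BJ)/def2-SVP in the gas phase. The free-energy count starts at a barrier of 20.0 kcal/mol in free energy (harmonic, 1 atm) above the separated molecules at ωB97M-V/def2-TZVP//B3LYP-D3(BJ)/def2-SVP in the gas phase. Handling the low modes differently brings a barrier of 20.3 kcal/mol in free energy (low modes after Grimme, 1 atm) above the separated molecules at ωB97M-V/def2-TZVP//B3LYP-D3(BJ)/def2-SVP in the gas phase.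

The standard state is the fixed reference to which every species in a free energy is referred, and for molecules dissolved in a liquid that reference is a set molar concentration in place of a set gas pressure. Harmonic modes on that footing give a barrier of 18.2 kcal/mol in free energy (harmonic, 1 M) above the separated molecules at ωB97M-V/def2-TZVP//B3LYP-D3(BJ)/def2-SVP in the gas phase. The low-mode treatment on the same footing gives a barrier of 18.5 kcal/mol in free energy (low modes after Grimme, 1 M) above the separated molecules at ωB97M-V/def2-TZVP//B3LYP-D3(BJ)/def2-SVP in the gas phase.

Now the method. Put side by side, one set of structures, the saddle point and the minima on both sides as optimised at B3LYP-D3(BJ)/def2-SVP, gives a barrier in electronic energy above the separated molecules in the gas phase of 3.3 kcal/mol at B3LYP-D3(BJ)/def2-SVP, 4.4 kcal/mol at PBE0-D3(BJ)/def2-TZVP, 6.6 kcal/mol at ωB97X-D/6-311+G(d,p) and 6.4 kcal/mol at ωB97M-V/def2-TZVP. Taking the first of these as the reference, going from B3LYP-D3(BJ)/def2-SVP to PBE0-D3(BJ)/def2-TZVP//B3LYP-D3(BJ)/def2-SVP, in electronic energy in the gas phase, raises the barrier, counted from the separated molecules, by 1.1 kcal/mol. Likewise, going from B3LYP-D3(BJ)/def2-SVP to ωB97X-D/6-311+G(d,p)//B3LYP-D3(BJ)/def2-SVP, in electronic energy in the gas phase, raises the barrier, counted from the separated molecules, by 3.3 kcal/mol.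

Solvent comes last. At B3LYP-D3(BJ)/def2-SVP, in electronic energy, a conductor-like polarizable continuum model of acetonitrile in place of the gas phase raises the barrier, counted from the separated molecules, by 2.8 kcal/mol. Swapping the model, at B3LYP-D3(BJ)/def2-SVP, in electronic energy, the SMD (solvation model based on density) continuum model of acetonitrile in place of the gas phase raises the barrier, counted from the separated molecules, by 2.8 kcal/mol. The second solvent has its own pair of shifts. First, at B3LYP-D3(BJ)/def2-SVP, in electronic energy, a conductor-like polarizable continuum model of toluene in place of the gas phase raises the barrier, counted from the separated molecules, by 1.6 kcal/mol. Then, at B3LYP-D3(BJ)/def2-SVP, in electronic energy, the SMD (solvation model based on density) continuum model of toluene in place of the gas phase raises the barrier, counted from the separated molecules, by 1.5 kcal/mol.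

That leaves the far side of the step. The path closes with a -65.1 kcal/mol reaction energy in electronic energy between the minima at the two ends of the path at B3LYP-D3(BJ)/def2-SVP in the gas phase. The same minima give a -72.7 kcal/mol reaction energy in electronic energy between the minima at the two ends of the path at ωB97M-V/def2-TZVP//B3LYP-D3(BJ)/def2-SVP in the gas phase. The relaxed molecules give a -78.0 kcal/mol reaction energy in electronic energy between the separate, relaxed molecules of the two sides at ωB97M-V/def2-TZVP//B3LYP-D3(BJ)/def2-SVP in the gas phase. The blind forecast of -62.0 kcal/mol for the reaction energy in electronic energy between the separate, relaxed molecules of the two sides at ωB97M-V/def2-TZVP//B3LYP-D3(BJ)/def2-SVP in the gas phase came out 16.0 kcal/mol too high.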